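`COc1cccc([C:2](=O)[O:7]/[CH:5]=[CH:8]\[CH:9]=[N:6]\C)c1>>COc1cccc([C:2](=O)[N:6](C)/[CH:9]=[CH:8]\[CH:5]=[O:7])c1`

`C[Si](C)(C)C[C:2](=O)[O:7]/[CH:5]=[CH:8]\[CH:9]=[N:6]\C>>C[Si](C)(C)C[C:2](=O)[N:6](C)/[CH:9]=[CH:8]\[CH:5]=[O:7]`

Taken from left to right as drawn, the one reaction is a 1,5-shift of an acyl group from oxygen to nitrogen and so is the other.

Note to self: the single change between the two is the group on C2, a 3-methoxyphenyl ring in the 3-methoxyphenyl member and a (trimethylsilyl)methyl group in the (trimethylsilyl)methyl member. The atom labels go for both members. Left-hand side: an enol ester. C2 is its carbonyl carbon, O7 links C2 to C5, and the chain through C5, C8 and C9 ends in an imine nitrogen, N6, which bears a methyl group. Right-hand side: an amide. C2 is the carbonyl carbon on N6, and the chain, read from N6 through C9 and C8 to C5, ends in an aldehyde with O7 as its oxygen. The bond N6-C2 forms, and O7-C2 breaks. C9-C8 rises to a double bond, and C5-O7 rises to a double bond. N6-C9 drops to a single bond, and C8-C5 drops to a single bond. Now the group that differs: on each side it sits directly on C2, one of the atoms whose bonds change. In the 3-methoxyphenyl member a ring carbon is the atom bonded to C2, and the methoxy group stands further off on that ring. In the (trimethylsilyl)methyl member a methylene carbon is the atom bonded to C2, and the silicon stands further off, on that methylene.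

The same structures, those optimised at B3LYP-D3(BJ)/def2-SVP, are used at both levels; a difference of 1.0 kcal/mol or less is too close to call; above that, the lower reaction energy is the more negative or less positive one; what is compared throughout is the electronic reaction energy in the gas phase; a reaction energy is, for both members, the difference between the reactant and the product, each at its lowest located minimum, left-hand side subtracted from right-hand side.

The reaction energies at B3LYP/def2-SVP are -3.9 kcal/mol (the 3-methoxyphenyl member) and -2.6 kcal/mol (the (trimethylsilyl)methyl member); the 3-methoxyphenyl member's reaction energy is the lower of the two, by 1.3 kcal/mol.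

At B3LYP-D3(BJ)/def2-SVP the 3-methoxyphenyl member shows a reaction energy of -5.7 kcal/mol, the (trimethylsilyl)methyl member one of -6.1 kcal/mol; with a difference of 0.4 kcal/mol no lower member is named.

The (trimethylsilyl)methyl member's reaction energy less the 3-methoxyphenyl member's equals the energy of an exchange on paper, in which the (trimethylsilyl)methyl member's reaction runs forwards and the 3-methoxyphenyl member's backwards.

Putting B3LYP-D3(BJ)/def2-SVP in place of B3LYP/def2-SVP shifts the 3-methoxyphenyl member's reaction energy by -1.8 kcal/mol and the (trimethylsilyl)methyl member's by -3.5 kcal/mol; the difference between the two changes by 1.7 kcal/mol, from +1.3 kcal/mol to -0.4 kcal/mol.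

For this class the count runs over 170 pairs, which draw on 149 reactions: a pair's difference changes by a median of 0.6 kcal/mol, against 2.9 kcal/mol for a reaction energy alone, both as sizes; in eight pairs out of ten the change is 2.2 kcal/mol or less; 112 pairs can be ranked at B3LYP/def2-SVP, and at B3LYP-D3(BJ)/def2-SVP the ranking is unchanged in 101, reversed in none and lost, as too close, in 11; this pair is part of that count.

Given a further pair from this class, the difference at B3LYP-D3(BJ)/def2-SVP can be put equal to the one at B3LYP/def2-SVP, a rule that is off by 2.2 kcal/mol or less eight times out of ten; in 101 of the 112 ranked pairs the lower member stays the same; the 0.6 kcal/mol of a difference compares with 2.9 kcal/mol for a reaction energy on its own: at least double; what is measured is the change of level, not the error of either level.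

Carried over unchanged, this pair's difference would be off by 1.7 kcal/mol, within the 2.2 kcal/mol allowed; and a ranking is possible at B3LYP/def2-SVP (the 3-methoxyphenyl member lower) but not at B3LYP-D3(BJ)/def2-SVP.

How often such an estimate holds was counted on some computed cases of the class; for further cases it may hold less often.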